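A: The bonds to make and break stand in `FC(F)(F)c1cccc([C:8]2=[CH:1][CH:6]=[CH:3][C@H:2]2[SiH3:4])c1>>FC(F)(F)c1cccc([C:8]2=[CH:2][C@H:3]([SiH3:4])[CH:6]=[CH:1]2)c1`. Si4-C3 forms and Si4-C2 breaks.

B: Which carbon carries the silyl group at each end?

A: In the reactant Si4 stands on C2, the one saturated ring carbon, which also bears a hydrogen. In the product Si4 stands on C3, and C3 keeps its hydrogen.

B: Are C2 and C3 neighbours?

A: Yes. The ring as drawn has five carbons, in the order C8, C1, C6, C3, C2, and C2 closes back onto C8. The silyl group passes from one ring carbon to its neighbour, and the ring stays whole.

B: Then C2 ends up with three neighbours in the product, and C3 with four. What becomes of the double bonds?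

A: As drawn, the reactant has double bonds at C1-C8 and C3-C6, and the product has them at C2-C8 and C6-C1. Each side is a ring diene, with the saturated carbon closing the ring.

B: Does C8 keep a double bond?

A: It does, to a different neighbour: C1 in the reactant, C2 in the product.

B: And the substituent on C8?

A: C8 bears a phenyl ring with the trifluoromethyl group meta to the link, on both sides of the arrow. C1 and C6 each keep one hydrogen throughout. The carbon that holds silicon is a stereocentre on each side.

B: What is the full count of changes at the ring?

A: One bond forms, one breaks, and four ring bonds change order, all in the same step.

B: How high is the climb over this saddle point?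

A: Energies are electronic, at B3LYP-D3(BJ)/def2-SVP; the barrier is counted from the minimum at the reactant end of the path; each number in a solvent rests on single points at the gas-phase geometries and is set against the gas phase; 0.5 kcal/mol or less counts as about the same. The calculation arrives at a barrier of 14.6 kcal/mol in the gas phase.

B: Acetonitrile lowers the barrier by 0.2 kcal/mol in the conductor-like model and lowers it by 0.2 kcal/mol in SMD: both count as about the same as in the gas phase. Toluene lowers the barrier by 0.1 kcal/mol in the conductor-like model and lowers it by 0.1 kcal/mol in SMD: both count as about the same as in the gas phase.

A: Between the two solvents in the conductor-like model the barrier differs by 0.1 kcal/mol, which counts as about the same. By charge is meant the IAO charge.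

B: The labelled atoms, as drawn, are the ring carbons C1, C2, C3, C6 and C8 and the silicon Si4: Si4-C3 forms, Si4-C2 breaks, C2-C8 rises to a double bond, C6-C1 rises to a double bond, C3-C6 drops to a single bond and C1-C8 drops to a single bond.

A: At the transition state the labelled atoms bear about as much charge, signs aside, as at the reactant end of the path. In every 100 steps computed alike whose labelled atoms bear about as much charge, signs aside, at the transition state, acetonitrile in the conductor-like model lowers the barrier in 46, raises it in 18 and leaves it about the same in 36: this step belongs to the 36 with about the same barrier; in SMD acetonitrile leaves this step's barrier about the same.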